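Reading the two partners as drawn. In `CC(C)/[CH:2]=[S+:9]/[O-:1]` C2 carries an isopropyl group and one hydrogen, and it is double-bonded to S9, which has the plus charge and bears O1 with the minus charge. In `C[C:8](C)=[CH:6]CC#N` C8 carries two methyl groups, C6 carries a cyanomethyl group and one hydrogen, and C6-C8 is the double bond.

C2 and O1 are the two ends of the three-atom unit. C6 and C8 are the two ends of the alkene. Two bonds form on every path, one from C2 and one from O1, while C2-S9 and C6-C8 drop to single bonds. Every path closes a five-membered ring of C2, S9, O1, C6 and C8.

The fork is which alkene carbon goes to which end. On the two paths at carbon, the cyanomethyl-bearing carbon C6 bonds to C2, so C2-C6 and O1-C8 form. On the two paths at oxygen, C6 bonds to O1, so C2-C8 and O1-C6 form. Each pair splits again into endo and exo, giving `CC(C)[C@H]1SOC(C)(C)[C@H]1CC#N` for endo and `CC(C)[C@@H]1SOC(C)(C)[C@H]1CC#N` for exo at carbon, then `CC(C)[C@@H]1SO[C@H](CC#N)C1(C)C` for endo and `CC(C)[C@@H]1SO[C@@H](CC#N)C1(C)C` for exo at oxygen.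

Before any numbers, what a reader of the drawings might expect. The forecaster reasoned that C2 would be the electrophilic end and that O1 would be the small nucleophilic end. It reasoned that C6 would be the more nucleophilic alkene carbon. The forecaster thought that C8 would tolerate best the partial positive charge at the carbon bonding to oxygen. The forecaster expected that pairing C2 with C6 and O1 with C8 would give the better orbital match. The forecaster judged that the paths at oxygen would suffer from oxygen reaching the carbon with the electron-withdrawing cyanomethyl arm. The forecaster argued that the paths at carbon would lie clearly below the paths at oxygen. The forecaster reasoned that the saturated cyanomethyl arm would have no conjugated system to offer. It expected that an endo arm would add only repulsion, and it expected that exo would lie below endo in both pairs.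

What follows is electronic energy at ωB97M-V/def2-TZVP on geometries from B3LYP-D3(BJ)/def2-SVP in the gas phase wherever nothing else is named, with each barrier counted from the separated molecules. On the ranking of the four: the blind forecast that the barriers would rise in the order the exo cyanomethyl-bearing carbon at carbon path, the endo cyanomethyl-bearing carbon at carbon path, the exo cyanomethyl-bearing carbon at oxygen path and the endo cyanomethyl-bearing carbon at oxygen path holds as far as the calculation tells them apart: in rising order of the barrier in electronic energy above the separated molecules at ωB97M-V/def2-TZVP//B3LYP-D3(BJ)/def2-SVP in the gas phase: the exo cyanomethyl-bearing carbon at carbon path, 16.5 kcal/mol, and the endo cyanomethyl-bearing carbon at carbon path, 16.9 kcal/mol, about the same; the endo cyanomethyl-bearing carbon at oxygen path, 20.1 kcal/mol, and the exo cyanomethyl-bearing carbon at oxygen path, 20.2 kcal/mol, about the same.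

Take the two paths at carbon. The barrier in electronic energy above the separated molecules at ωB97M-V/def2-TZVP//B3LYP-D3(BJ)/def2-SVP in the gas phase of the exo cyanomethyl-bearing carbon at carbon path and that of the endo cyanomethyl-bearing carbon at carbon path lie 0.4 kcal/mol apart, which counts as about the same. The exo cyanomethyl-bearing carbon at carbon path and the endo cyanomethyl-bearing carbon at carbon path lie too close to name a winner. Between the pairs, the barrier in electronic energy above the separated molecules at ωB97M-V/def2-TZVP//B3LYP-D3(BJ)/def2-SVP in the gas phase of the exo cyanomethyl-bearing carbon at oxygen path lies 3.7 kcal/mol above that of the exo cyanomethyl-bearing carbon at carbon path. Likewise, the barrier in electronic energy above the separated molecules at ωB97M-V/def2-TZVP//B3LYP-D3(BJ)/def2-SVP in the gas phase of the endo cyanomethyl-bearing carbon at oxygen path lies 3.6 kcal/mol above that of the exo cyanomethyl-bearing carbon at carbon path. The four paths show a range of 3.7 kcal/mol between the lowest and the highest value of the barrier in electronic energy above the separated molecules at ωB97M-V/def2-TZVP//B3LYP-D3(BJ)/def2-SVP in the gas phase in the series.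

Next question: what do the transition states look like? Bond orders are Wiberg bond orders in the IAO basis, at B3LYP-D3(BJ)/def2-SVP. Start with the endo path at carbon: C2-C6 has covered 38% of the way to its product bond order at the transition state of the endo cyanomethyl-bearing carbon at carbon path, and O1-C8 has covered 28% of the way to its product bond order. The exo path at carbon has its own pair of values: C2-C6 has covered 38% of the way to its product bond order at the transition state of the exo cyanomethyl-bearing carbon at carbon path, and O1-C8 has covered 26% of the way to its product bond order. Over on the oxygen side, the endo path: C2-C8 has covered 40% of the way to its product bond order at the transition state of the endo cyanomethyl-bearing carbon at oxygen path, and O1-C6 has covered 35% of the way to its product bond order. And its exo partner: C2-C8 has covered 40% of the way to its product bond order at the transition state of the exo cyanomethyl-bearing carbon at oxygen path, and O1-C6 has covered 36% of the way to its product bond order.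

For the carbon pair as a whole, on average the two forming bonds stand at 33% of their change in bond order at the transition state of the endo cyanomethyl-bearing carbon at carbon path, and on average the two forming bonds stand at 32% of their change in bond order at the transition state of the exo cyanomethyl-bearing carbon at carbon path. For the oxygen pair, on average the two forming bonds stand at 37% of their change in bond order at the transition state of the endo cyanomethyl-bearing carbon at oxygen path, and on average the two forming bonds stand at 38% of their change in bond order at the transition state of the exo cyanomethyl-bearing carbon at oxygen path. The transition state is early in all four paths. Then the balance between the two forming bonds: in rising order of the synchronicity at the transition state: the exo cyanomethyl-bearing carbon at carbon path, 0.82, and the endo cyanomethyl-bearing carbon at carbon path, 0.84, about the same; the endo cyanomethyl-bearing carbon at oxygen path, 0.93, and the exo cyanomethyl-bearing carbon at oxygen path, 0.95, about the same.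

Now the four products. In rising order of the reaction energy in electronic energy between the separate, relaxed molecules of the two sides at ωB97M-V/def2-TZVP//B3LYP-D3(BJ)/def2-SVP in the gas phase: the exo cyanomethyl-bearing carbon at carbon path, -38.8 kcal/mol; the endo cyanomethyl-bearing carbon at carbon path, -35.3 kcal/mol; the endo cyanomethyl-bearing carbon at oxygen path, -34.0 kcal/mol, and the exo cyanomethyl-bearing carbon at oxygen path, -33.6 kcal/mol, about the same. Does the reaction energy go along with the barrier here? Among the four paths, in every pair that differs in both, the lower barrier in electronic energy above the separated molecules at ωB97M-V/def2-TZVP//B3LYP-D3(BJ)/def2-SVP in the gas phase goes with the lower reaction energy between the separate, relaxed molecules of the two sides.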